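`CC(=O)OC[C:8](=O)[O:5]/[CH:3]=[CH:6]\[C:7](C)=[O:4]>>CC(=O)OC[C:8](=O)[O:4]/[C:7](C)=[CH:6]\[CH:3]=[O:5]`

`C[C:7](=[O:4])/[CH:6]=[CH:3]\[O:5][CH:8]=O>>C/[C:7]([O:4][CH:8]=O)=[CH:6]/[CH:3]=[O:5]`

Read from left to right, both reactions drawn here are of one class: each is a 1,5-shift of an acyl group between the two oxygens of an enol ester of a 1,3-dicarbonyl compound.

The single change between the two structures is the group on C8: the acetoxymethyl member carries an acetoxymethyl group there, a methylene joined to the oxygen of an acetate, and the hydrogen member carries a hydrogen. The rest of the two drawings is identical. Each reactant is built on a chain of four carbons: C3, C6, C7 and the methyl group on C7. C3 holds one hydrogen and O5 and is double-bonded to C6, and C6 is joined to C7, a ketone carbon with O4 as its carbonyl oxygen. O5 is the enol oxygen, and it carries the acyl carbon C8. The hydrogen member's reactant is therefore an enol formate. In both reactions O4-C8 forms and O5-C8 breaks. C3-O5 rises to a double bond, O4-C7 drops to a single bond, C7-C6 rises to a double bond, and C6-C3 drops to a single bond. The changed group sits directly on C8, a reacting atom that gains one bond to oxygen and loses another. Each product is an enol ester with O4 as its ester oxygen on C7, and C3 is now an aldehyde carbon.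

The numbers compared are barriers at B3LYP-D3(BJ)/def2-SVP in the gas phase; one set of geometries, from B3LYP-D3(BJ)/def2-SVP, serves both kinds of energy, and the harmonic frequencies come from there too; gaps of 1.0 kcal/mol or less are left uncalled; a barrier means, for both members, the height above the reactant at its lowest located minimum; a zero-point-corrected energy holds the electronic energy and the zero-point energy of the harmonic vibrations.

The acetoxymethyl member comes to a barrier of 17.5 kcal/mol in electronic energy, the hydrogen member to one of 14.5 kcal/mol, a gap of 3.0 kcal/mol with the hydrogen member as the lower.

In the zero-point-corrected energy one finds a barrier of 16.5 kcal/mol for the acetoxymethyl member and of 14.0 kcal/mol for the hydrogen member; between the two lies a gap of 2.5 kcal/mol, the hydrogen member being the lower.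

The change from electronic energy to the zero-point-corrected energy moves the acetoxymethyl member's barrier by -1.0 kcal/mol and the hydrogen member's by -0.5 kcal/mol; the gap between the two, counted as the hydrogen member's barrier less the acetoxymethyl member's, changes from -3.0 kcal/mol to -2.5 kcal/mol, by 0.5 kcal/mol.

For the 311 pairs counted in this class, which 235 reactions make up, a gap moves by 0.2 kcal/mol in the median where a barrier moves by 0.6 kcal/mol (sizes alone), and by 0.3 kcal/mol or less in eight pairs of ten; 175 of the pairs have a gap that is called in electronic energy: in the zero-point-corrected energy the order is kept in 168 of these, turned round in none and too close to call in 7; the count holds this pair too.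

With a further pair of the class in view, take the gap in electronic energy as the estimate of the gap in the zero-point-corrected energy, usually to within 0.3 kcal/mol; the barriers themselves move at least twice as far: 0.6 kcal/mol in the median against 0.2 kcal/mol; the 0.3 kcal/mol comes from the spread of the gaps' moves and holds nothing of the error of the harmonic treatment.

With 0.5 kcal/mol, the move of this pair's gap lies beyond the 0.3 kcal/mol that eight of ten keep; and the order stands: the lower barrier is the hydrogen member's in electronic energy and in the zero-point-corrected energy.

How often such an estimate holds was counted on some computed cases of the class; for further cases it may hold less often.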